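`C=[C:5](O)[CH2:3][NH:9][OH:2]`

Look at the ring of atoms in which the bonds change, and trace it with your finger. At the saddle point the reacting atoms form a ring of five atoms: C5, C3, N9, O2 and H2. Here is the whole step with its labels: `C=[C:5](O)[CH2:3][NH:9][OH:2]>>[O-:2][NH+:9]=[CH2:3].C=[CH:5]O`.

What do you read off the reactant `C=[C:5](O)[CH2:3][NH:9][OH:2]`? C5 is the alkene carbon that bears the hydroxyl group, and it holds the methylene carbon C3. C3 is bonded to N9, N9 to O2, and O2 carries H2. Now compare the products `[O-:2][NH+:9]=[CH2:3]` and `C=[CH:5]O`. Which bonds must go? C3-C5 breaks and O2-H2 breaks. Which bond is new? C5-H2 forms, so the hydrogen ends on the carbon that has let go of C3. And C3-N9 rises to a double bond, with a positive formal charge drawn on N9 and a negative one on O2. One molecule goes in, two come out.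

Where do the geometries come from? The saddle point and the minima on both sides of it were optimised at B3LYP-D3(BJ)/def2-SVP, and each other level is a single point on those geometries. You need one convention here: energies are given in electronic energy at B3LYP-D3(BJ)/def2-SVP in the gas phase, unless something else is named, and a barrier is counted from the minimum at the reactant end of the path.

How high is the barrier, and how much does the number move when the level changes? The calculation gives the climb four times over: on the geometries optimised at B3LYP-D3(BJ)/def2-SVP, the saddle point's and those of the minima on both sides, the barrier in electronic energy above the minimum at the reactant end of the path in the gas phase comes to 50.5 kcal/mol at B3LYP-D3(BJ)/def2-SVP, 50.5 kcal/mol at B3LYP/def2-SVP, 58.8 kcal/mol at M06-2X/def2-TZVP and 57.9 kcal/mol at ωB97M-V/def2-TZVP.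

How do the two ends of the path stand to each other? At the geometry's own level the calculation gives a reaction energy of 8.2 kcal/mol in electronic energy between the minima at the two ends of the path at B3LYP-D3(BJ)/def2-SVP in the gas phase. With the dispersion term left out it gives a reaction energy of 6.3 kcal/mol in electronic energy between the minima at the two ends of the path at B3LYP/def2-SVP//B3LYP-D3(BJ)/def2-SVP in the gas phase. Then comes a reaction energy of 15.8 kcal/mol in electronic energy between the minima at the two ends of the path at M06-2X/def2-TZVP//B3LYP-D3(BJ)/def2-SVP in the gas phase. The fourth value is a reaction energy of 15.0 kcal/mol in electronic energy between the minima at the two ends of the path at ωB97M-V/def2-TZVP//B3LYP-D3(BJ)/def2-SVP in the gas phase.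

Now the shifts of the barrier against the geometry's own level, in the same order. What does the dispersion term do? The calculation finds that at B3LYP-D3(BJ)/def2-SVP, in electronic energy, the D3(BJ) dispersion term moves the barrier, counted from the minimum at the reactant end of the path, by 0.0 kcal/mol, which counts as about the same. And the next level? Here going from B3LYP-D3(BJ)/def2-SVP to M06-2X/def2-TZVP//B3LYP-D3(BJ)/def2-SVP, in electronic energy in the gas phase, raises the barrier, counted from the minimum at the reactant end of the path, by 8.3 kcal/mol. For the remaining level, going from B3LYP-D3(BJ)/def2-SVP to ωB97M-V/def2-TZVP//B3LYP-D3(BJ)/def2-SVP, in electronic energy in the gas phase, raises the barrier, counted from the minimum at the reactant end of the path, by 7.4 kcal/mol.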